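Let us start with what the forecaster had on the desk. It had the drawn structures, the list of bonds that change, and the question. It had no length, no energy and no bond order from any calculation. You are in the same position for the next few minutes.

Here is the starting material: `CC1(C)[C@@H](C#N)[C@@H:9]2[C:5](=O)[O:6][C@H:2]1[CH:7]=[CH:4]2`. Look at the bridge. C5 is a carbonyl carbon, joined to C9 on one side and to O6 on the other, and O6 is joined to C2. The other bridge between C9 and C2 is the alkene, C4 and C7. C9 also has a neighbour that carries the cyano group, and C2 has a neighbour that carries two methyl groups. What has to happen? C9-C5 breaks and C2-O6 breaks, and the bridge leaves as `O=C=O`. C9-C4 rises to a double bond, C7-C2 rises to a double bond, C5-O6 rises to a double bond, and C4-C7 drops to a single bond. What remains is the ring diene `CC1(C)C=CC=C[C@@H]1C#N`.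

How would the two breaking bonds share the work? The forecaster reasoned that stretching the carbon-oxygen bond would put positive character on C2. It thought that an allylic carbon next to the quaternary centre should carry this well, and that the departing fragment should be stabilised like a carboxylate. It judged that loosening the carbon-carbon bond would profit less from polarisation. The forecaster therefore expected C2-O6 to be the longer of the two at the saddle point.

Where on the path would the saddle point lie? The forecaster argued that a stable triatomic molecule and a conjugated diene should pull the reaction forward, but that this pull should stay limited. It expected a transition state in the middle of the path. For the height, the forecaster reasoned that such a bridge should need heating to leave, and it expected the cyano group to help somewhat at the C9 end.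

Now the calculation. Geometry comes before energy. The starting minimum has C9-C5 measuring 1.53 Å at the reactant end of the path and C2-O6 measuring 1.45 Å. At the saddle point the calculation gives 1.80 Å for C9-C5 and 2.23 Å for C2-O6 at the transition state, and the vibration that carries the molecule across it has a single imaginary frequency of 490i cm-1.

How much bonding is left in each? A word on definitions: the charges are IAO charges and the bond orders are of Wiberg's kind, in the IAO basis, at B3LYP-D3(BJ)/def2-SVP. With that settled, the bond order of C2-O6 at the transition state, 0.25, is smaller than that of C9-C5, 0.58. Expressed as progress, C9-C5 stands at 38% of its change in bond order at the transition state, while C2-O6 stands at 73% of its change in bond order. For the pair, the two breaking bonds have made 56% of their change in bond order on average. As for the course of events, along the path C2-O6 changes before C9-C5, and the path runs in one stage. Does O6 pick up charge on the way? The calculation gives O6 with a charge of -0.34 e at the reactant end of the path and then O6 with a charge of -0.45 e at the transition state. For the carbon it leaves, the calculation gives C2 with a charge of 0.07 e at the reactant end of the path and C2 with a charge of 0.06 e at the transition state.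

Now you can ask how high the saddle point stands. The convention for the energies: the level is PBE0-D3(BJ)/def2-SVP//B3LYP-D3(BJ)/def2-SVP in the gas phase and the energies are given in free energy (harmonic, 1 atm), unless something else is named; a barrier is counted from the minimum at the reactant end of the path. The calculation gives a barrier of 36.0 kcal/mol in free energy (harmonic, 1 atm) above the minimum at the reactant end of the path at PBE0-D3(BJ)/def2-SVP//B3LYP-D3(BJ)/def2-SVP in the gas phase. The step ends with a reaction energy of -8.9 kcal/mol in free energy (harmonic, 1 atm) between the minima at the two ends of the path at PBE0-D3(BJ)/def2-SVP//B3LYP-D3(BJ)/def2-SVP in the gas phase. You may ask what other functionals make of the same structure; on this one geometry the barrier in free energy (harmonic, 1 atm) above the minimum at the reactant end of the path in the gas phase comes to 30.4 kcal/mol at B3LYP-D3(BJ)/def2-SVP, 37.2 kcal/mol at M06-2X/6-311+G(d,p), 37.8 kcal/mol at M06-2X/def2-TZVP, 37.4 kcal/mol at ωB97M-V/def2-TZVP and 36.0 kcal/mol at PBE0-D3(BJ)/def2-SVP.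

That leaves the verdicts, one guess at a time. On the height: the blind forecast of 30.0 kcal/mol for the barrier in free energy (harmonic, 1 atm) above the minimum at the reactant end of the path at PBE0-D3(BJ)/def2-SVP//B3LYP-D3(BJ)/def2-SVP in the gas phase came out 6.0 kcal/mol too low. On the place of the saddle point along the path: the blind forecast that the transition state would be central holds: this is a central transition state. On the carbon-carbon bond: the blind forecast of 2.08 Å for C9-C5 at the transition state came out 0.28 Å too long. On the carbon-oxygen bond: the forecast of 2.20 Å for C2-O6 came out 0.03 Å too short, which counts as a hit.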